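`CC[N+:4]([BH-:1](C)C)=[C:9](C)C`

A: Start with what is drawn. B1 carries two methyl groups and H1 and bears a formal negative charge. N4 carries an ethyl group, is bonded to B1 and bears a formal positive charge. C9 carries two methyl groups and is double-bonded to N4.

B: And the right-hand side? Give me the whole step.

A: The step as drawn: `CC[N+:4]([BH-:1](C)C)=[C:9](C)C>>CC[N:4]([B:1](C)C)[CH:9](C)C`. On the right, C9 carries the former H1 beside its two methyl groups, and B1 keeps its two methyl groups and N4. Neither B1 nor N4 bears a formal charge there.

B: Which bonds must change?

A: H1-C9 forms and B1-H1 breaks. C9-N4 drops to a single bond. B1 goes from four neighbours to three, C9 goes from three to four, and N4 keeps three: the ethyl group, B1 and C9.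

B: H1 leaves B1 for C9, and those two atoms are joined through N4. What kind of step are we dealing with?

A: The step drawn here, read from left to right, is a hydride shift from boron to carbon in the Lewis adduct of a borane and an imine. The step starts from the Lewis adduct of the borane and the imine, and the B-N bond stays; this calculation treats that adduct alone, in the gas phase.

B: Energies and bond orders come next, and both need a definition.

A: Energies are given in electronic energy at B3LYP-D3(BJ)/def2-SVP in the gas phase, unless something else is named, and a barrier is counted from the minimum at the reactant end of the path. In addition, by bond order is meant the Wiberg bond order in the IAO basis.

B: H1 is the atom to watch, on its way from B1 to C9. Where does the transition state lie?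

A: The transition state lies at 20% of the stretch of the path in which the bonds change.

B: What are H1-C9 and B1-H1 like at that place, and what is the energy there?

A: At 20% of the stretch of the path in which the bonds change the electronic energy at B3LYP-D3(BJ)/def2-SVP in the gas phase is 25.6 kcal/mol above the minimum at the reactant end of the path, with H1-C9 at 1.88 Å (bond order 0.12), B1-H1 at 1.27 Å (0.75).

B: How high is the barrier?

A: The calculation gives a barrier in electronic energy above the minimum at the reactant end of the path at B3LYP-D3(BJ)/def2-SVP in the gas phase that comes to 25.6 kcal/mol. Beside it stands a barrier in electronic energy above the minimum at the reactant end of the path at ωB97M-V/def2-TZVP//B3LYP-D3(BJ)/def2-SVP in the gas phase that comes to 25.1 kcal/mol.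

B: How far have the bond changes come at the transition state?

A: Judged by how far the bond changes have come at the transition state, 16% on average (under 40% early, over 60% late), the transition state is early; the per cent of the stretch says where it lies on the way, which is another measure. Along the path the bonds change in one stage.

B: Take H1-C9 and B1-H1 again, towards the close of the stretch. What are their lengths and bond orders there?

A: At 99% of the stretch of the path in which the bonds change the electronic energy at B3LYP-D3(BJ)/def2-SVP in the gas phase is 0.4 kcal/mol below the minimum at the reactant end of the path, with H1-C9 at 1.12 Å (bond order 0.87), B1-H1 at 2.00 Å (0.04). The point at 99% of that stretch is not the path's end: its energy stands 27.8 kcal/mol above the minimum at the product end of the path. The step has a reaction energy in electronic energy between the minima at the two ends of the path at B3LYP-D3(BJ)/def2-SVP in the gas phase that comes to -28.2 kcal/mol.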